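Notes to self on what "the barrier" means, using one rearrangement: `CS(=O)(=O)[CH-:7][S@@+:5](C)[CH2:4][CH:3]=[CH2:2]>>CS(=O)(=O)[C@@H:7]([CH2:2][CH:3]=[CH2:4])[S:5]C`.

Start with what sits where in `[CH2:2]=[CH:3][CH2:4][S@+:5](C)[CH-:7]S(C)(=O)=O`. C7 carries the formal negative charge and has two sulfur neighbours: the methanesulfonyl sulfur on one side and the positively charged S5 on the other. S5 holds a methyl group, C7 and the allyl chain through C4. The allyl chain runs from C4 through C3 to the terminal methylene C2 and has no substituents. To reach `[CH2:4]=[CH:3][CH2:2][C@@H:7]([S:5]C)S(C)(=O)=O`, C2-C7 forms and C4-S5 breaks. C2-C3 drops to a single bond, and C3-C4 rises to a double bond. The product is a neutral sulfide with no formal charges.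

The forecaster reasoned that the sulfonyl group spreads out the charge on C7 and makes the ylide more stable than a bare one. It reasoned that this would make C7 a weaker nucleophile and push the barrier up. The unsubstituted allyl unit was expected to add no penalty at the new bond. For the reaction energy, the forecaster argued that losing the charge separation in the gas phase should pay strongly, and that only the lost stabilisation by the sulfonyl group would temper it.

Convention before any energy: what follows is electronic energy at ωB97M-V/def2-TZVP on geometries from B3LYP-D3(BJ)/def2-SVP in the gas phase wherever nothing else is named, with each barrier counted from the reactant at its lowest located minimum. The saddle point then stands at a barrier of 13.1 kcal/mol in electronic energy above the reactant at its lowest located minimum at ωB97M-V/def2-TZVP//B3LYP-D3(BJ)/def2-SVP in the gas phase. On the barrier, the blind forecast of 15.0 kcal/mol for the barrier in electronic energy above the reactant at its lowest located minimum at ωB97M-V/def2-TZVP//B3LYP-D3(BJ)/def2-SVP in the gas phase came out 1.9 kcal/mol too high, which counts as a hit. Across the whole step the calculation has a reaction energy of -38.6 kcal/mol in electronic energy between the separate, relaxed molecules of the two sides at ωB97M-V/def2-TZVP//B3LYP-D3(BJ)/def2-SVP in the gas phase. The blind forecast of -38.0 kcal/mol for the reaction energy in electronic energy between the separate, relaxed molecules of the two sides at ωB97M-V/def2-TZVP//B3LYP-D3(BJ)/def2-SVP in the gas phase came out 0.6 kcal/mol too high, which counts as a hit.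

Now the kinds of energy, one at a time. Zero-point energy is the vibrational energy that a molecule keeps even in its lowest vibrational state. With it included, the same saddle point shows a barrier of 12.1 kcal/mol in electronic energy with zero-point energy above the reactant at its lowest located minimum at ωB97M-V/def2-TZVP//B3LYP-D3(BJ)/def2-SVP in the gas phase. For the enthalpy step, going from electronic energy to enthalpy at B3LYP-D3(BJ)/def2-SVP in the gas phase lowers the barrier, counted from the reactant at its lowest located minimum, by 1.2 kcal/mol. The free-energy version is a barrier of 12.3 kcal/mol in free energy (harmonic, 1 atm) above the reactant at its lowest located minimum at ωB97M-V/def2-TZVP//B3LYP-D3(BJ)/def2-SVP in the gas phase. Treating the low modes differently, I get a barrier of 12.3 kcal/mol in free energy (low modes after Grimme, 1 atm) above the reactant at its lowest located minimum at ωB97M-V/def2-TZVP//B3LYP-D3(BJ)/def2-SVP in the gas phase. Changing the standard state as well leaves a barrier of 12.3 kcal/mol in free energy (low modes after Grimme, 1 M) above the reactant at its lowest located minimum at ωB97M-V/def2-TZVP//B3LYP-D3(BJ)/def2-SVP in the gas phase.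

Last, the starting point of the count. There is one reactant molecule, but the path from the saddle point ends in a minimum of its own, which is a second place to count from. Counted from that end of the path, the computed number is a barrier of 10.3 kcal/mol in electronic energy above the minimum at the reactant end of the path at ωB97M-V/def2-TZVP//B3LYP-D3(BJ)/def2-SVP in the gas phase.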